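Bonds to track in `C[Si](C)(C)C[C@H:8]1[CH:5]=[CH:2][CH2:7][C:6](=O)[O:9]1>>C[Si](C)(C)C/[CH:8]=[CH:5]\[CH:2]=[CH2:7].O=[C:6]=[O:9]`: C7-C6 and C8-O9 break. No bond is drawn between atoms that were apart in the reactant, so every other change is a change of order. C7-C2 rises to a double bond. C5-C8 rises to a double bond. O9-C6 rises to a double bond. C2-C5 drops to a single bond.

Now walk the structures, so I can redo this from the drawing alone. The reactant `C[Si](C)(C)C[C@H:8]1[CH:5]=[CH:2][CH2:7][C:6](=O)[O:9]1` is a six-membered lactone. Going round the ring: C8 carries one hydrogen and the trimethylsilylmethyl side chain, C5 and C2 are the two alkene carbons, C7 is the ring methylene, C6 is the carbonyl carbon, and O9 is the ring oxygen, bonded to C6 and C8. Every one of the six ring bonds is on my list, which is the quick check that I have read the drawing properly.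

Where do the pieces go? C6 leaves with O9 and its carbonyl oxygen, so the small fragment is carbon dioxide, `O=C=O`. The four carbons C8, C5, C2 and C7 stay connected as an open chain, and that chain is the diene `[CH2:7]=[CH:2]/[CH:5]=[CH:8]\C[Si](C)(C)C`. C7 is now a terminal methylene, and C8 still carries the side chain. C8 is the one stereocentre of the lactone, and as an alkene carbon in the diene it is a stereocentre no longer. The stereo information shows up in the alkene instead: as drawn, the side chain on C8 and the vinyl group on C5 stand cis.

So one lactone gives two products. How high is the saddle point between them?

Energies are electronic, at B3LYP-D3(BJ)/def2-SVP; the barrier is counted from the minimum at the reactant end of the path; each number in a solvent rests on single points at the gas-phase geometries and is set against the gas phase; 0.5 kcal/mol or less counts as about the same.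

The calculation gives a barrier of 39.3 kcal/mol in the gas phase.

The conductor-like model lowers the barrier by 3.7 kcal/mol in acetonitrile and lowers it by 1.9 kcal/mol in toluene.

SMD lowers the barrier by 3.2 kcal/mol in acetonitrile and lowers it by 1.3 kcal/mol in toluene.

The two continuum models part most for toluene: SMD gives a barrier 0.6 kcal/mol higher than the conductor-like model.

By charge is meant the IAO charge.

The labelled atoms are C8, C5, C2, C7, C6 and O9, the ring atoms of the lactone as drawn: C7-C6 and C8-O9 break, C7-C2, C5-C8 and O9-C6 rise to double bonds, and C2-C5 drops to a single bond.

At the transition state the labelled atoms bear about as much charge, signs aside, as at the reactant end of the path.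

Take 100 steps computed alike whose labelled atoms bear about as much charge, signs aside, at the transition state: acetonitrile in the conductor-like model lowers the barrier in 51 of them, leaves it about the same in 33 and raises it in 16; this step is among the 51 with the lower barrier; in SMD acetonitrile lowers this step's barrier.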